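Which groups sit on the reacting atoms? The step is drawn as `CO[C:1](C)=[C:4]=O.C1CC([CH:8]=[O:7])C1>>CO[C@@:1]1(C)[C:4](=O)[O:7][C@H:8]1C1CCC1`. C1 carries a methoxy group and a methyl group, and its neighbour C4 has one further partner, a doubly bonded oxygen. C8 carries a hydrogen and a cyclobutyl group, and its remaining partner is O7, held by a double bond.

What are the two molecules? `CO[C:1](C)=[C:4]=O` is a ketene: C1 and C4 are joined by a double bond, and C4 holds another double bond to its own oxygen, so the three atoms form a cumulated chain. `[O:7]=[CH:8]C1CCC1` is an aldehyde, with C8 as its carbonyl carbon and O7 as its carbonyl oxygen.

As drawn, from left to right, this step is a [2+2] cycloaddition of a ketene with a carbonyl compound to a beta-lactone.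

Which bonds change? Two bonds form. C1-C8 is a new bond between the ketene carbon that bears the methoxy and methyl groups and the aldehyde carbon. C4-O7 is a new bond between the ketene carbon that holds the oxygen and the aldehyde oxygen. C1-C4 drops to a single bond, and C8-O7 drops to a single bond. The oxygen on C4 keeps its double bond and becomes the carbonyl oxygen of the lactone.

What does each reacting atom hold in the product? In `CO[C@@:1]1(C)[C:4](=O)[O:7][C@H:8]1C1CCC1` a four-membered ring runs from C1 to C4, on to O7, on to C8 and back to C1. C1 goes from three neighbours to four: the methoxy group, the methyl group, C4 and C8. C8 also goes from three neighbours to four: the hydrogen, the cyclobutyl group, O7 and C1. C4 goes from two neighbours to three, and O7 from one neighbour to two.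

What stays as it was? The methoxy and methyl groups stay on C1, and the cyclobutyl group stays on C8, its own four-membered ring unchanged and joined to the new ring through C8 alone. Both C1 and C8 hold four different partners in the product, and the drawing fixes the configuration at each.

Counted from the complex of the two partners, the energies are electronic, at B3LYP-D3(BJ)/def2-SVP in the gas phase; how far a bond has come is measured by the share made of its change in Wiberg bond order from end to end of the path. The step has a barrier of 16.5 kcal/mol and a reaction energy of -35.1 kcal/mol. At the saddle point C1-C8 measures 2.43 Å (bond order 0.20) and C4-O7 measures 1.91 Å (bond order 0.33).

At the saddle point the two forming bonds have come 26% of their way on the mean; its class, 342 steps computed alike, has a median of 34%, with eight of ten from 29% to 41%: this step lies under the lower end of that span. Up to a reaction energy of -30.7 kcal/mol, their median, these steps make up the more downhill half, with saddle points at a median of 32%; the other half at 36%: 4 points apart, the more downhill half the less far along, but step by step the tie is weak (a correlation of +0.33 between reaction energy and progress; under +0.50): in this class the two halves do not part clearly; this step is of the more downhill half. Beside two other classes computed alike, from the most downhill on, each with its median reaction energy and the median of how far the bonds have come at its saddle points: 1,461 steps of the kind a 1,3-dipolar cycloaddition of a nitrile oxide to an alkene: -34.6 kcal/mol, 26%; this step's own class, 342 steps: -30.7 kcal/mol, 34%; 508 steps of the kind a [1,5]-sigmatropic hydrogen shift: -3.4 kcal/mol, 49%. A next step of this step's class has 7 points to allow for around the class's median: eight of ten or more of its steps keep within that. At the more reliable ωB97M-V/def2-TZVP the median reaction energy for the 1,3-dipolar cycloaddition of a nitrile oxide to an alkene would be about -45 kcal/mol in place of -34.6 kcal/mol.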